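`CC(=O)[N-:2]/[N+:5](C)=[N:1]/C.CO[CH:9]=[CH2:3]>>CO[C@@H:9]1[N:2](C(C)=O)[N:5](C)[N:1](C)[CH2:3]1`

`CC(=O)[N-:2]/[N+:5](C)=[N:1]/C.C[CH:9]=[CH2:3]>>CC(=O)[N:2]1[N:5](C)[N:1](C)[CH2:3][C@H:9]1C`

As drawn, from left to right, either reaction is a 1,3-dipolar cycloaddition of an azimine to an alkene.

The one change between the two structures stands on C9 of the alkene: the methoxy member carries a methoxy group there, joined through its oxygen, and the methyl member carries a methyl group. The azimine is the same molecule in both reactions, a chain of three nitrogens. N1, at one end, bears a methyl group and has a double bond to N5. N5, in the middle, bears a methyl group and the formal plus charge. N2, at the other end, bears an acetyl group and the formal minus charge. The alkene has C3 as its methylene end and C9 as the carbon with the substituent and one hydrogen. Two bonds form in each reaction, N1-C3 and N2-C9, and that places the changed group on an atom of a new bond. N1-N5 drops to a single bond, and C3-C9 drops to a single bond. No bond breaks as drawn. Each product is a neutral saturated ring of five atoms, three nitrogens in a row and two carbons, with methyl groups on N1 and N5, the acetyl group on N2, and the methoxy or methyl group on C9.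

All barriers here are electronic energies in the gas phase; the two barriers have the same kind of zero: the separated molecules; each structure is the one optimised at B3LYP-D3(BJ)/def2-SVP, whatever the level of its energy; no lower barrier is named where the two lie within 1.0 kcal/mol.

The methoxy member's barrier stands at 5.0 kcal/mol and the methyl member's at 6.5 kcal/mol at B3LYP-D3(BJ)/def2-SVP; between the two lies a gap of 1.5 kcal/mol, the methoxy member being the lower.

At B3LYP-D3(BJ)/def2-TZVP, the methoxy member has a barrier of 11.2 kcal/mol and the methyl member one of 11.6 kcal/mol; the gap, 0.4 kcal/mol, is too close to call.

The change from B3LYP-D3(BJ)/def2-SVP to B3LYP-D3(BJ)/def2-TZVP moves the methoxy member's barrier by +6.2 kcal/mol and the methyl member's by +5.1 kcal/mol: the gap (the methyl member's barrier less the methoxy member's) goes from +1.5 kcal/mol to +0.4 kcal/mol and so moves by 1.1 kcal/mol.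

For the 189 pairs counted in this class, which 162 reactions make up, 6.3 kcal/mol is the median size of a barrier's move and 0.7 kcal/mol that of a gap's; eight of ten gaps move by 1.3 kcal/mol or less; counted over the 117 pairs whose gap is called at B3LYP-D3(BJ)/def2-SVP: the same order at B3LYP-D3(BJ)/def2-TZVP in 86, the other order in none, too close to call in 31; this pair is among those counted.

Should a further pair of this class come up, the gap at B3LYP-D3(BJ)/def2-SVP carries over to B3LYP-D3(BJ)/def2-TZVP as it is, within 1.3 kcal/mol in eight cases of ten; the barriers themselves move at least twice as far: 6.3 kcal/mol in the median against 0.7 kcal/mol; these numbers are on the change of level alone, not on how true either level is.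

For this pair the gap's move is 1.1 kcal/mol: within the 1.3 kcal/mol that covers eight cases of ten; the order of the two is called at B3LYP-D3(BJ)/def2-SVP and too close to call at B3LYP-D3(BJ)/def2-TZVP.

How often such an estimate holds was counted on some computed cases of the class; for further cases it may hold less often.

Each member's transition state is the exo one; the endo paths are not compared here.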